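Start from what the forecaster had in hand. It could see the two structures, the bonds that change, the level and the medium. It saw no number of the calculation: no energy, no length, no bond order, no charge.

The step as drawn: `COC(=O)[N:1]=[N+:2]=[N-:6].C/[CH:3]=[CH:7]\C1OCCO1>>COC(=O)[N:1]1[N:2]=[N:6][C@@H:3](C)[C@H:7]1C1OCCO1`. As drawn, from left to right, this step is a 1,3-dipolar cycloaddition of an azide to an alkene. Partner A is `COC(=O)[N:1]=[N+:2]=[N-:6]`, which bears N1, N2 and N6, and partner B is `C/[CH:3]=[CH:7]\C1OCCO1`, which bears C3 and C7.

Reading the drawing: N1 carries the ester group and sits at one end of the three-nitrogen chain, N6 sits at the other end, and N2 stands between them with a formal positive charge. N6 carries the formal negative charge. C3 bears a methyl group, C7 bears a five-membered ring with two oxygens, and a double bond joins C3 and C7. Two bonds form, N1-C7 and N6-C3, and a five-membered ring closes through N1, N2, N6, C3 and C7. N1-N2 drops to a single bond, and C7-C3 drops to a single bond as well.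

The forecaster reasoned that the ester on N1 would lower the empty orbital of the azide and make N6 the more electrophilic end. It reasoned that the alkene would be only weakly activated. The forecaster reasoned that two molecules becoming one would add to the free-energy barrier on top of the electronic one. From these points the forecaster inferred a free-energy barrier and committed to a value for it. The forecaster reasoned that the more electrophilic N6 would stand closer to C3 at the transition state. It expected a longer N1-C7 distance beside the ring on C7. The forecaster pictured an exothermic step with a strong entropy penalty. The forecaster concluded that the transition state would be central.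

Now the calculation. Convention for everything below: unless the sentence names something else, read every energy as free energy (harmonic, 1 atm) at M06-2X/def2-TZVP on geometries from B3LYP-D3(BJ)/def2-SVP in the gas phase and every barrier as measured from the separated molecules. The path has a single stage, and the saddle point has a single imaginary frequency of 339i cm-1. At the transition state the reacting atoms form a ring of five atoms.

What do the orbitals look like on the two partners? Partner A has the HOMO of partner A at -8.2 eV at B3LYP-D3(BJ)/def2-SVP and the LUMO of partner A at -1.5 eV at B3LYP-D3(BJ)/def2-SVP. Partner B has the HOMO of partner B at -7.0 eV at B3LYP-D3(BJ)/def2-SVP and the LUMO of partner B at 0.0 eV at B3LYP-D3(BJ)/def2-SVP. The gap from the HOMO of partner A to the LUMO of partner B at B3LYP-D3(BJ)/def2-SVP, 8.2 eV, is larger than the gap from the HOMO of partner B to the LUMO of partner A at B3LYP-D3(BJ)/def2-SVP, 5.5 eV.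

How high is the climb? The electronic profile has a barrier of 10.8 kcal/mol at B3LYP-D3(BJ)/def2-SVP in the gas phase, in electronic energy, above the separated molecules. Then the free energy across the levels: the barrier in free energy (harmonic, 1 atm) above the separated molecules in the gas phase, always with the saddle point and the minima on both sides as optimised at B3LYP-D3(BJ)/def2-SVP, comes to 25.9 kcal/mol at B3LYP-D3(BJ)/def2-SVP, 32.5 kcal/mol at B3LYP-D3(BJ)/def2-TZVP, 32.8 kcal/mol at M06-2X/6-311+G(d,p), 32.5 kcal/mol at PBE0-D3(BJ)/def2-TZVP and 37.0 kcal/mol at M06-2X/def2-TZVP. The blind forecast of 31.0 kcal/mol for the barrier in free energy (harmonic, 1 atm) above the separated molecules at M06-2X/def2-TZVP//B3LYP-D3(BJ)/def2-SVP in the gas phase came out 6.0 kcal/mol too low. For the step as a whole the calculation has a reaction energy of -11.9 kcal/mol at M06-2X/def2-TZVP//B3LYP-D3(BJ)/def2-SVP in the gas phase, in free energy (harmonic, 1 atm), between the separate, relaxed molecules of the two sides.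

What does it cost to bend the partners into their saddle-point shapes? The electronic distortion energy of partner B at B3LYP-D3(BJ)/def2-SVP in the gas phase, 7.5 kcal/mol, is smaller than that of partner A, 24.3 kcal/mol. Against that stands an electronic interaction energy of -21.1 kcal/mol between the two distorted partners at the transition state at B3LYP-D3(BJ)/def2-SVP in the gas phase.

On to the partial bonds. The optimised structure has N1-C7 measuring 2.18 Å at the transition state. The forecast of 2.32 Å for N1-C7 came out 0.14 Å too long, which counts as a hit. The other new bond shows N6-C3 measuring 2.12 Å. The forecast of 2.14 Å for N6-C3 came out 0.02 Å too long, which counts as a hit. The product ring has N1-C7 measuring 1.47 Å at the product end of the path and N6-C3 measuring 1.49 Å. In the imaginary mode, N1-C7 makes up 34% of the stretching of the two forming bonds in the imaginary mode, and N6-C3 makes up 66% of the stretching of the two forming bonds in the imaginary mode.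

Next, the electrons. By bond order is meant the Wiberg bond order in the IAO basis, by charge the IAO charge, at B3LYP-D3(BJ)/def2-SVP. The saddle point carries an N1-C7 bond order of 0.30 at the transition state and an N6-C3 bond order of 0.36. Inside the two partners sit an N1-N2 bond order of 1.34, a C7-C3 bond order of 1.52 and an N2-N6 bond order of 2.15. Between the partners, partner B has given up 0.12 e of charge at the transition state, and partner A has taken up 0.12 e of charge at the transition state.

Last question: how far have the new bonds come? N1-C7 has covered 31% of the way to its product bond order at the transition state, and N6-C3 has covered 37% of the way to its product bond order. On average the two forming bonds stand at 34% of their change in bond order. The blind forecast that the transition state would be central does not hold: this is an early transition state.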